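Where on its path does the saddle point of the step `COC(=O)[N-:2]/[N+:4](C)=[N:1]/C.c1coc([C:5]#[CH:8])c1>>COC(=O)[N:2]1[N:4](C)[N:1](C)[C:5](c2ccco2)=[CH:8]1` lie, and how does that place it among the steps of its class?

N1-C5 and N2-C8 are the two bonds to be made. None breaks outright: N1-N4 drops to a single bond and C5-C8 drops from a triple to a double bond.

The step drawn here, read from left to right, is a 1,3-dipolar cycloaddition of an azimine to an alkyne.

The azimine `C/[N:1]=[N+:4](\C)[N-:2]C(=O)OC` is an open chain of three nitrogen atoms, N1, N4 and N2. N1 is joined to N4 by a double bond and N4 to N2 by a single bond. The drawing places a formal positive charge on the central atom N4 and a formal negative charge on N2. Each nitrogen of the chain carries one substituent: N1 bears a methyl group, N4 bears a methyl group, and N2 bears a methoxycarbonyl group, whose carbonyl carbon is bonded directly to N2.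

The alkyne `[CH:8]#[C:5]c1ccco1` has C5 and C8 as its two triply bonded carbons. C8 is the terminal carbon and bears a hydrogen atom. C5 bears a furan ring, joined through the ring carbon next to the furan oxygen.

Read atom by atom, the end N1 of the chain meets C5, the carbon with the furan ring, and the other end N2 meets C8, the carbon with the hydrogen atom. The chain end with the methyl group thus goes to the substituted carbon of the alkyne, and the chain end with the methoxycarbonyl group goes to the carbon that bears hydrogen. At the saddle point the reacting atoms N1, N4, N2, C8 and C5 form a ring of five atoms.

The product `COC(=O)[N:2]1[CH:8]=[C:5](c2ccco2)[N:1](C)[N:4]1C` keeps each substituent on the atom that carried it in the reactants: methyl groups on N1 and N4, the methoxycarbonyl group on N2, the furan ring on C5 and the hydrogen atom on C8. Its three nitrogens are drawn uncharged, each with single bonds, and C5-C8 stands as the double bond of the new ring.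

How far a bond has come means the share that it has made of its change in Wiberg bond order between the path's two ends; energies are electronic, at B3LYP-D3(BJ)/def2-SVP, in the gas phase, counted from the complex of the two partners. This step's barrier is 14.9 kcal/mol and its reaction energy -54.7 kcal/mol. The saddle point has N1-C5 at 2.28 Å (bond order 0.27) and N2-C8 at 2.05 Å (bond order 0.37). There the two forming bonds have come 30% of their way on the mean; in its class, 158 steps computed alike, the median is 30% and eight of ten lie between 28% and 32%: this step lies inside that span. These steps split at their median reaction energy, -51.5 kcal/mol: the more downhill half has its saddle points at a median of 29%, the other half at 30%: within a point of each other: in this class the two halves do not part; this step is of the more downhill half. Over 87 classes computed alike the classes' saddle points lie at a median of 27% in the most downhill third of the classes, by their median reaction energies (-107.9 kcal/mol to -31.5 kcal/mol), of 39% in the middle third and of 51% in the third at the uphill end (-9.5 kcal/mol to +39.7 kcal/mol); this step's class, at -51.5 kcal/mol, stands in the first third; for related steps textbooks know this direction, the more downhill the earlier the saddle point, as the Hammond postulate. Within 2 points of the median of this step's class: there lie eight of ten or more of its steps, and so much a next step of the class has to allow for.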